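`COC[C@:1]1([Cl:2])[N:4]=[N:7]1`

Note to self, drawing first. The chlorine Cl2 and a methoxymethyl group share the ring carbon C1, which is bonded to both ring nitrogens, N4 and N7: `COC[C@:1]1([Cl:2])[N:4]=[N:7]1>>COC[C:1][Cl:2].[N:4]#[N:7]`. As drawn, from left to right, this step is a loss of dinitrogen from a diazirine to a carbene. The ring of `COC[C:1]1([Cl:2])[N:4]=[N:7]1` is three-membered, and C1 is its one carbon. Within the methoxymethyl group, a methylene carbon is bonded to C1 and to the oxygen, and that oxygen carries a methyl. N4 and N7 have no substituents. Two bonds break, C1-N4 and C1-N7. N4-N7, double in the ring, rises to a triple bond in the dinitrogen molecule `N#N`. The other product, `COC[C:1][Cl:2]`, has C1 with two neighbours, Cl2 and the methylene carbon. Each barrier stands above the reactant at its lowest located minimum; barriers are told in electronic energy, at B3LYP-D3(BJ)/def2-SVP; the structures are the gas-phase ones throughout, and a solvent model is laid on them in single-point calculations. The barrier of this step is 33.4 kcal/mol in a conductor-like polarizable continuum model of acetonitrile, 34.4 kcal/mol in the SMD (solvation model based on density) continuum model of acetonitrile: the change of model shifts the barrier by +1.0 kcal/mol. In the class as counted, 105 steps, the median shift of the barrier is +0.6 kcal/mol; eight of ten lie between +0.1 kcal/mol and +1.0 kcal/mol; this step, itself counted, lies at the upper edge of that span. As for a further step of this class, to get the barrier in the SMD model of acetonitrile, add 0.6 kcal/mol to the one in the conductor-like model of acetonitrile; the margin that goes with the estimate is 0.5 kcal/mol (so far does the span reach from its median); the margin speaks of the shift alone and leaves open whether either model is right; with 0.5 kcal/mol of margin on 0.6 kcal/mol, eight cases of ten share the sign of the shift, while its size runs from +0.1 kcal/mol to +1.0 kcal/mol. Taking this step as the case, 33.4 kcal/mol plus 0.6 kcal/mol is 34.0 kcal/mol; the calculation in the SMD model of acetonitrile gives 34.4 kcal/mol; the two lie 0.4 kcal/mol apart, inside the margin; without the 0.6 kcal/mol of the rule the gap is 1.0 kcal/mol.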